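`[H]/[N:5]=[C:8](\N)[CH2:1][C:9]#N`

Two bonds carry this step. N5-C9 forms and C1-C9 breaks, and with that the cyano group leaves the methylene carbon C1 for the imine nitrogen N5. The whole change is `[H]/[N:5]=[C:8](\N)[CH2:1][C:9]#N>>N#[C:9][NH:5][C:8](N)=[CH2:1]`.

What links the two ends of the migration? In the reactant `[H]/[N:5]=[C:8](\N)[CH2:1][C:9]#N` both C1 and N5 are bonded to C8, the carbon that also holds the amino group. C9 therefore travels from one neighbour of C8 to the other neighbour.

What happens to the bonds at C8 itself? As drawn, N5-C8 drops to a single bond and C8-C1 rises to a double bond. The product `N#[C:9][NH:5][C:8](N)=[CH2:1]` has a terminal methylene group at C1, and N5 keeps its hydrogen while it takes up the cyano carbon.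

Which atoms are involved at the saddle point? They are C1, C8, N5 and C9, and at the transition state the reacting atoms form a ring of four atoms.

At which level were the structures found? The saddle point and the minima on both sides of it were optimised at B3LYP-D3(BJ)/def2-SVP in the gas phase. Every other level named below is a single point on those structures. As a convention for everything that comes next, energies are given in electronic energy at B3LYP-D3(BJ)/def2-SVP in the gas phase, unless something else is named, and a barrier is counted from the minimum at the reactant end of the path.

How high is the barrier for this migration, and what does a change of level do to it? The shifts come before the barriers themselves.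

What does the same functional and basis set give when the dispersion term is left away? Here, in electronic energy in the gas phase, the change from B3LYP-D3(BJ)/def2-SVP to B3LYP/def2-SVP//B3LYP-D3(BJ)/def2-SVP moves the barrier, counted from the minimum at the reactant end of the path, by 0.1 kcal/mol, which counts as about the same.

What does the next level do? In this case, in electronic energy in the gas phase, the change from B3LYP-D3(BJ)/def2-SVP to M06-2X/def2-TZVP//B3LYP-D3(BJ)/def2-SVP raises the barrier, counted from the minimum at the reactant end of the path, by 4.1 kcal/mol.

And the remaining level? For it, in electronic energy in the gas phase, the change from B3LYP-D3(BJ)/def2-SVP to ωB97M-V/def2-TZVP//B3LYP-D3(BJ)/def2-SVP raises the barrier, counted from the minimum at the reactant end of the path, by 3.8 kcal/mol.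

Which barriers stand behind these shifts? In the same order of levels, keeping the structures of the saddle point and of the minima on both sides as B3LYP-D3(BJ)/def2-SVP gave them, the barrier in electronic energy above the minimum at the reactant end of the path in the gas phase is 60.0 kcal/mol at B3LYP-D3(BJ)/def2-SVP, 60.0 kcal/mol at B3LYP/def2-SVP, 64.1 kcal/mol at M06-2X/def2-TZVP and 63.8 kcal/mol at ωB97M-V/def2-TZVP.

Where does the product end of the path lie against the reactant end? The geometry's own level yields a reaction energy in electronic energy between the minima at the two ends of the path at B3LYP-D3(BJ)/def2-SVP in the gas phase that comes to 10.5 kcal/mol. The single point next to it has a reaction energy in electronic energy between the minima at the two ends of the path at B3LYP/def2-SVP//B3LYP-D3(BJ)/def2-SVP in the gas phase that comes to 10.6 kcal/mol. Then comes a reaction energy in electronic energy between the minima at the two ends of the path at M06-2X/def2-TZVP//B3LYP-D3(BJ)/def2-SVP in the gas phase that comes to 11.4 kcal/mol. The series closes with a reaction energy in electronic energy between the minima at the two ends of the path at ωB97M-V/def2-TZVP//B3LYP-D3(BJ)/def2-SVP in the gas phase that comes to 13.1 kcal/mol.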